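Read from the drawing, `C[C:2]([CH:4]=[CH2:1])=[CH2:5].c1coc(C[CH:7]=[O:9])c1>>C[C:2]1=[CH:4][CH2:1][C@@H:7](Cc2ccco2)[O:9][CH2:5]1` places a methyl group on C2 of the diene, and C2 is bonded to both C4 and C5. C1 and C5 are the two methylene ends of that diene, neither of which bears a substituent. On the other partner, C7 is an aldehyde carbon, double-bonded to O9 and carrying a methylene group that links it to a furan ring. Two new bonds are needed, and C1-C7 and C5-O9 close a six-membered ring that contains one oxygen. C7-O9 drops to a single bond, as do C1-C4 and C2-C5, while C4-C2 rises to a double bond, so the methyl group ends up on a ring double bond. As drawn, from left to right, this step is a hetero-Diels-Alder reaction of a diene with a heterodienophile.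

The transition state is exo, and at the saddle point the reacting atoms form a ring of six atoms. This saddle point and the minima on both sides were optimised at B3LYP-D3(BJ)/def2-SVP, and every other level discussed here is a single-point energy on those optimised structures. This case therefore poses a narrow set of questions. How high is the barrier at the level of the optimisation? What does a change of basis set give for this saddle point, and what does a change of functional give? How far does each number lie from the first?

The setting, unless another is named: electronic energy, B3LYP-D3(BJ)/def2-SVP, the gas phase, with a barrier measured from the separated molecules. On that footing, the calculation arrives at a 20.3 kcal/mol barrier at B3LYP-D3(BJ)/def2-SVP in the gas phase, in electronic energy, above the separated molecules. A change of basis set alone brings a 23.9 kcal/mol barrier at B3LYP-D3(BJ)/def2-TZVP//B3LYP-D3(BJ)/def2-SVP in the gas phase, in electronic energy, above the separated molecules. With a different functional and a different basis set, the saddle point carries a 22.5 kcal/mol barrier at M06-2X/6-31G(d)//B3LYP-D3(BJ)/def2-SVP in the gas phase, in electronic energy, above the separated molecules. A third functional yields a 26.2 kcal/mol barrier at ωB97M-V/def2-TZVP//B3LYP-D3(BJ)/def2-SVP in the gas phase, in electronic energy, above the separated molecules.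

Now the reaction energies, taken from the two reactants to the ring product and in the same sequence of levels. The level of the optimisation has a reaction energy of -28.9 kcal/mol at B3LYP-D3(BJ)/def2-SVP in the gas phase, in electronic energy, between the separate, relaxed molecules of the two sides. The next entry is a reaction energy of -22.8 kcal/mol at B3LYP-D3(BJ)/def2-TZVP//B3LYP-D3(BJ)/def2-SVP in the gas phase, in electronic energy, between the separate, relaxed molecules of the two sides. After it comes a reaction energy of -35.5 kcal/mol at M06-2X/6-31G(d)//B3LYP-D3(BJ)/def2-SVP in the gas phase, in electronic energy, between the separate, relaxed molecules of the two sides. The sequence closes with a reaction energy of -30.0 kcal/mol at ωB97M-V/def2-TZVP//B3LYP-D3(BJ)/def2-SVP in the gas phase, in electronic energy, between the separate, relaxed molecules of the two sides.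

What remains is the distance of each barrier from the first one. For the change of basis set, with B3LYP-D3(BJ)/def2-SVP as the reference, B3LYP-D3(BJ)/def2-TZVP//B3LYP-D3(BJ)/def2-SVP gives a barrier, counted from the separated molecules, that is 3.6 kcal/mol higher, in electronic energy in the gas phase. For the next level in the sequence, with B3LYP-D3(BJ)/def2-SVP as the reference, M06-2X/6-31G(d)//B3LYP-D3(BJ)/def2-SVP gives a barrier, counted from the separated molecules, that is 2.2 kcal/mol higher, in electronic energy in the gas phase. For the remaining level, with B3LYP-D3(BJ)/def2-SVP as the reference, ωB97M-V/def2-TZVP//B3LYP-D3(BJ)/def2-SVP gives a barrier, counted from the separated molecules, that is 5.9 kcal/mol higher, in electronic energy in the gas phase.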